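Start with what sits on the reacting atoms in `Cl/[CH:3]=[CH:6]/[CH:1]=[O:7].CCO[CH:9]=[C:2](C)C>>CCO[C@@H:9]1[O:7][CH:1]=[CH:6][C@@H:3](Cl)[C:2]1(C)C`. In the aldehyde partner, C3 carries the chlorine, C1 is the aldehyde carbon bonded to O7, and C6 lies between them. In the ether partner, C9 carries the ethoxy group and C2 carries two methyl groups. C3-C2 and O7-C9 are the two bonds that form, and the drawn product has a six-membered ring that holds O7. C6-C1 rises to a double bond. C3-C6, C1-O7 and C2-C9 each drop to a single bond.

As drawn, from left to right, this step is a hetero-Diels-Alder reaction of a heterodiene with an alkene.

The forecaster reasoned that the ethoxy oxygen would push electron density out to C2. It reasoned that the carbonyl and the chlorine would make C3 the electrophilic end of the aldehyde partner. It expected C3 and C2 to make the first contact. It pictured positive charge building at C9 and negative charge building at O7. The closure of O7-C9 should then come after the carbon-carbon bond. The forecaster expected a single stage with no intermediate on the way down. It expected the ethoxy and chloro groups to ease the barrier and the two methyl groups on C2 to add to it. The transition state was expected to be central.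

Now to the calculation. The setting, unless another is named: electronic energy, B3LYP-D3(BJ)/def2-SVP, the gas phase, with a barrier measured from the complex of the two partners. By bond order is meant the Wiberg bond order in the IAO basis, by charge the IAO charge.

Where does the transition state lie? The transition state comes at 43% of the stretch of the path in which the bonds change. The bonds to look at there are C3-C2 and O7-C9. 43% of the way along the stretch of the path in which the bonds change, the electronic energy at B3LYP-D3(BJ)/def2-SVP in the gas phase lies 18.9 kcal/mol above the complex of the two partners; C3-C2 measures 2.06 Å (bond order 0.48), O7-C9 measures 2.23 Å (0.22). On its place along the reaction, the blind forecast that the transition state would be central does not hold: the two forming bonds have made 37% of their change in bond order at the transition state, on average: by that measure (under 40% early, over 60% late) it is early; where it lies on the way, in per cent of the stretch, is another measure.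

How high is the climb to that point? The calculation comes out with a barrier of 22.8 kcal/mol at ωB97M-V/def2-TZVP//B3LYP-D3(BJ)/def2-SVP in the gas phase, in electronic energy, above the complex of the two partners. For the path itself it has a barrier of 18.9 kcal/mol at B3LYP-D3(BJ)/def2-SVP in the gas phase, in electronic energy, above the complex of the two partners. The blind forecast of 16.0 kcal/mol for the barrier in electronic energy above the complex of the two partners at B3LYP-D3(BJ)/def2-SVP in the gas phase proved 2.9 kcal/mol too low.

Do the two forming bonds change together or one after the other? The blind forecast that C3-C2 would change before O7-C9 along the path holds: along the path C3-C2 changes before O7-C9. In numbers, C3-C2 has made half of its change by 43% of the stretch of the path in which the bonds change, and O7-C9 has made half of its change by 65% of that stretch. The blind forecast that the path would run in one stage holds: the path runs in one stage.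

The same two bonds, C3-C2 and O7-C9, come up once more on the far side of the transition state. 98% of the way along the stretch of the path in which the bonds change, the electronic energy at B3LYP-D3(BJ)/def2-SVP in the gas phase lies 11.2 kcal/mol below the complex of the two partners; C3-C2 measures 1.56 Å (bond order 0.95), O7-C9 measures 1.56 Å (0.82). At 98% of that stretch the path is not yet at its end: the energy there lies 15.3 kcal/mol above the minimum at the product end of the path. The whole step carries a -26.5 kcal/mol reaction energy at B3LYP-D3(BJ)/def2-SVP in the gas phase, in electronic energy, between the minima at the two ends of the path.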